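The molecule is drawn as `O=C(CNc1cc(C(F)(F)F)nc2ccc(C(F)(F)F)cc12)NC1C[N:6]([C@H:5]2[CH2:3][CH2:8][C@:9]([c:2]3cncs3)([OH:4])[CH2:1][CH2:7]2)C1`. The energies and coordinates were taken from OrbMol v2, a neural network potential. The walk along the drawing opens at a quinoline that carries a trifluoromethyl group on each of its rings. From the pyridine ring of the quinoline, an amino nitrogen leads through a methylene carbon to an amide carbonyl, and the amide nitrogen sits on a carbon of an azetidine ring. The azetidine nitrogen, N6, is bonded to C5 of a cyclohexane ring, and the ring runs C5-C3-C8-C9-C1-C7 before returning to C5. C3, C8, C1 and C7 are methylene carbons without substituents. C9 stands across the ring from C5 and holds the hydroxyl oxygen O4 together with C2, a carbon of a thiazole ring that is bonded to the ring sulfur. Both C5 and C9 are drawn with a defined configuration. The motion is a cyclohexane ring moving out of its chair. The drawing leaves several matters open. Which of N6, O4 and C2 stand axial and which equatorial in the starting chair? Does this chair lie below the ring-flipped chair? What shape does the ring reach at the end of the step, and how high is the barrier on the way? N6 on C5 is equatorial, O4 on C9 is equatorial and C2 on C9 is axial in the starting chair. Whether this chair is the lower of the two was not computed. The two minima are a chair and a twist-boat. The ring's puckering amplitude goes from 0.53 Å in the chair to 0.54 Å at the saddle and to 0.75 Å in the twist-boat. Gas-phase electronic energy is meant, counted from the first minimum. Reaching the saddle point from the chair takes a barrier of 10.9 kcal/mol. The path was followed from one initial conformer. The step ends 4.7 kcal/mol above its start. The potential mimics ωB97M-V with def2-TZVPD. The saddle point then demands 6.2 kcal/mol for the reverse step. The other chair lies beyond this step and was left out.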